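`C[C:1](C)(c1cccc(C#N)c1)[C:5](=[O:9])[N-:2][Cl:7]`

Note to self: one saddle point, several numbers, and every one of them gets called the barrier. Start with the drawing. C5 is a carbonyl carbon with O9 on it. On one side it holds N2, which carries the formal negative charge and the chlorine Cl7. On the other side it holds C1, a carbon with two methyl groups and a benzene ring, and that ring has a cyano group. The step as drawn: `C[C:1](C)(c1cccc(C#N)c1)[C:5](=[O:9])[N-:2][Cl:7]>>C[C:1](C)(c1cccc(C#N)c1)[N:2]=[C:5]=[O:9].[Cl-:7]`. The step drawn here, read from left to right, is a Hofmann rearrangement of an N-haloamide anion to an isocyanate and a halide ion.

Reading the two sides against each other: C1-N2 forms, C1-C5 breaks, N2-Cl7 breaks, and C5-N2 rises to a double bond. So C1 ends up on nitrogen, and the chlorine ends up as a free chloride ion. How high is the saddle point between those two ends? Which kind of energy goes with that height, and how far does the number move from one kind to the next?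

The convention for these notes comes before any number. The setting, unless another is named: electronic energy, ωB97M-V/def2-TZVP//B3LYP-D3(BJ)/ma-def2-SVP (with p functions on hydrogen), a conductor-like polarizable continuum model of water, with a barrier measured from the reactant at its lowest located minimum; the geometries were optimised in that medium too. In that bare form the step has a barrier of 23.8 kcal/mol above the reactant at its lowest located minimum, in electronic energy at ωB97M-V/def2-TZVP//B3LYP-D3(BJ)/ma-def2-SVP (with p functions on hydrogen) in a conductor-like polarizable continuum model of water.

Now walk through the corrections, one term at a time. Zero-point energy is the first term to add. Going from electronic energy to electronic energy with zero-point energy at B3LYP-D3(BJ)/ma-def2-SVP (with p functions on hydrogen) in a conductor-like polarizable continuum model of water lowers the barrier, counted from the reactant at its lowest located minimum, by 1.9 kcal/mol. With that term the step carries a barrier of 21.9 kcal/mol above the reactant at its lowest located minimum, in electronic energy with zero-point energy at ωB97M-V/def2-TZVP//B3LYP-D3(BJ)/ma-def2-SVP (with p functions on hydrogen) in a conductor-like polarizable continuum model of water.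

Enthalpy is next on the list. Going from electronic energy to enthalpy at B3LYP-D3(BJ)/ma-def2-SVP (with p functions on hydrogen) in a conductor-like polarizable continuum model of water lowers the barrier, counted from the reactant at its lowest located minimum, by 1.5 kcal/mol. The step then carries a barrier of 22.3 kcal/mol above the reactant at its lowest located minimum, in enthalpy at ωB97M-V/def2-TZVP//B3LYP-D3(BJ)/ma-def2-SVP (with p functions on hydrogen) in a conductor-like polarizable continuum model of water.

Then free energy. The free energy of activation is the gap in free energy between the saddle point and the reactant, the quantity that enters the rate expression of transition state theory. Going from electronic energy to free energy (harmonic, 1 atm) at B3LYP-D3(BJ)/ma-def2-SVP (with p functions on hydrogen) in a conductor-like polarizable continuum model of water lowers the barrier, counted from the reactant at its lowest located minimum, by 3.0 kcal/mol. The harmonic treatment gives the step a barrier of 20.8 kcal/mol above the reactant at its lowest located minimum, in free energy (harmonic, 1 atm) at ωB97M-V/def2-TZVP//B3LYP-D3(BJ)/ma-def2-SVP (with p functions on hydrogen) in a conductor-like polarizable continuum model of water.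

The treatment of low modes is a separate choice, so it gets its own entry here. Going from electronic energy to free energy (low modes after Grimme, 1 atm) at B3LYP-D3(BJ)/ma-def2-SVP (with p functions on hydrogen) in a conductor-like polarizable continuum model of water lowers the barrier, counted from the reactant at its lowest located minimum, by 2.6 kcal/mol. Handled that way, the step has a barrier of 21.2 kcal/mol above the reactant at its lowest located minimum, in free energy (low modes after Grimme, 1 atm) at ωB97M-V/def2-TZVP//B3LYP-D3(BJ)/ma-def2-SVP (with p functions on hydrogen) in a conductor-like polarizable continuum model of water.

The standard state is the remaining choice to write down. The harmonic treatment now gives a barrier of 20.8 kcal/mol above the reactant at its lowest located minimum, in free energy (harmonic, 1 M) at ωB97M-V/def2-TZVP//B3LYP-D3(BJ)/ma-def2-SVP (with p functions on hydrogen) in a conductor-like polarizable continuum model of water. The low-mode treatment gives a barrier of 21.2 kcal/mol above the reactant at its lowest located minimum, in free energy (low modes after Grimme, 1 M) at ωB97M-V/def2-TZVP//B3LYP-D3(BJ)/ma-def2-SVP (with p functions on hydrogen) in a conductor-like polarizable continuum model of water.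

Where does the step lead, once the isocyanate and the chloride ion are apart? The step shows a -41.2 kcal/mol reaction energy between the minima at the two ends of the path, in electronic energy at ωB97M-V/def2-TZVP//B3LYP-D3(BJ)/ma-def2-SVP (with p functions on hydrogen) in a conductor-like polarizable continuum model of water. The calculation also holds a -48.8 kcal/mol reaction energy between the minima at the two ends of the path, in electronic energy at B3LYP-D3(BJ)/ma-def2-SVP (with p functions on hydrogen) in a conductor-like polarizable continuum model of water.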